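Reading `CC(=O)[CH:9]=[N+:7]=[N-:1].CS[C:8](C)=[CH2:5]>>CS[C@@:8]1(C)[C@H:9](C(C)=O)[N:7]=[N:1][CH2:5]1` for the bonds: C9-C8 forms, N1-C5 forms, C9-N7 drops to a single bond, and C8-C5 drops to a single bond.

As drawn, from left to right, this step is a 1,3-dipolar cycloaddition of a diazo compound to an alkene.

The left side holds two molecules. One is the diazo compound: C9 carries one hydrogen and an acetyl group and is double-bonded to N7, which is double-bonded in turn to the terminal N1. Formal charges sit on this nitrogen pair, plus on N7 and minus on N1. The other molecule is the alkene, with its double bond between C8 and C5. C8 carries a methyl group and a methylthio group, the sulfur bound directly to C8, while C5 is a methylene end with two hydrogens.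

The right side holds one neutral molecule, a five-membered ring running C9, N7, N1, C5, C8 and back to C9. N7 and N1 are neighbours in this ring, joined by a double bond, and neither bears a formal charge. C9 now has the acetyl group and its hydrogen as its two ring-external substituents, and C8 has the methyl and methylthio groups. Both are stereocentres, and the drawing fixes the configuration of each.

Only the level of the energy changes: the geometries are those of B3LYP-D3(BJ)/def2-SVP; the comparison is of electronic energies in the gas phase; each reaction energy is taken between the separate, relaxed molecules of the two sides.

This step's reaction energy reads -24.0 kcal/mol at B3LYP-D3(BJ)/def2-SVP and -27.9 kcal/mol at ωB97M-V/def2-TZVP; that is a shift of -3.9 kcal/mol.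

Within the class, over 719 counted steps, the shift has its median at -5.9 kcal/mol; -7.4 kcal/mol to -4.4 kcal/mol holds eight of ten; this step is among those counted and lies over that span.

For a further step in this class, its reaction energy at B3LYP-D3(BJ)/def2-SVP less 5.9 kcal/mol stands for the one at ωB97M-V/def2-TZVP, with a margin of 1.5 kcal/mol (how far the span above reaches from its median); that margin is on the change of level alone.

On this step: -24.0 kcal/mol less 5.9 kcal/mol gives -29.9 kcal/mol, against -27.9 kcal/mol at ωB97M-V/def2-TZVP, a gap of 2.0 kcal/mol, outside the margin.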